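`CC(=O)[C:5]#[N+:9][O-:6].CCC[CH:8]=[CH2:4]`

Notes to self on the ring where the bonds change: at the saddle point the reacting atoms C5, N9, O6, C8 and C4 form a ring of five atoms. The whole step is `CC(=O)[C:5]#[N+:9][O-:6].CCC[CH:8]=[CH2:4]>>CCC[C@H:8]1[O:6][N:9]=[C:5](C(C)=O)[CH2:4]1`.

The three-atom partner is `CC(=O)[C:5]#[N+:9][O-:6]`. Its C5 carries the acetyl group, N9 has the formal positive charge and O6 the formal negative one. The other partner is `CCC[CH:8]=[CH2:4]`, where C8 holds the propyl chain and C4 is the methylene end of the double bond.

Reading the drawings: C5-C4 forms and O6-C8 forms, two new bonds. C5-N9 is a triple bond in the reactant and a double bond in the product. C4-C8 drops to a single bond. In `CCC[C@H:8]1[O:6][N:9]=[C:5](C(C)=O)[CH2:4]1` the oxygen O6 is bonded to the carbon with the propyl chain, and the methylene C4 is bonded to the carbon with the acetyl group. The formal charges on N9 and O6 are gone in the product.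

All structures, meaning the saddle point and the minima on both sides, were optimised at B3LYP-D3(BJ)/def2-SVP in the gas phase. Any other level named below is a single point on those structures.

Questions to keep open. How high is the barrier at the level that found the geometries? What does each of the other levels give for it? How many kcal/mol separate the levels, and in which direction? What do they give for the reaction energy?

Convention before any energy: what follows is electronic energy at B3LYP-D3(BJ)/def2-SVP in the gas phase wherever nothing else is named, with each barrier counted from the separated molecules.

Barriers, with the two basis sets of one functional ahead of the other functional: with the saddle point and the minima on both sides kept as optimised at B3LYP-D3(BJ)/def2-SVP, the barrier in electronic energy above the separated molecules in the gas phase comes to 4.5 kcal/mol at B3LYP-D3(BJ)/def2-SVP, 2.9 kcal/mol at B3LYP-D3(BJ)/6-31G(d) and 10.5 kcal/mol at ωB97X-D/def2-TZVP.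

Reaction energies get a paragraph of their own. At the level of the geometries the calculation finds a -50.3 kcal/mol reaction energy in electronic energy between the separate, relaxed molecules of the two sides at B3LYP-D3(BJ)/def2-SVP in the gas phase. Next in the same order comes a -54.0 kcal/mol reaction energy in electronic energy between the separate, relaxed molecules of the two sides at B3LYP-D3(BJ)/6-31G(d)//B3LYP-D3(BJ)/def2-SVP in the gas phase. The remaining single point has a -52.5 kcal/mol reaction energy in electronic energy between the separate, relaxed molecules of the two sides at ωB97X-D/def2-TZVP//B3LYP-D3(BJ)/def2-SVP in the gas phase.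

Now the shifts against the level of the geometries, same order of levels. Going from B3LYP-D3(BJ)/def2-SVP to B3LYP-D3(BJ)/6-31G(d)//B3LYP-D3(BJ)/def2-SVP, in electronic energy in the gas phase, lowers the barrier, counted from the separated molecules, by 1.6 kcal/mol. Going from B3LYP-D3(BJ)/def2-SVP to ωB97X-D/def2-TZVP//B3LYP-D3(BJ)/def2-SVP, in electronic energy in the gas phase, raises the barrier, counted from the separated molecules, by 6.0 kcal/mol.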